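`N#CC[C@@H:10]1[CH2:1][C@H:2]2[CH:6]=[CH:5][C@@H:4]1[CH:9]=[CH:11]2>>N#CC[CH:10]=[CH2:1].[cH:2]1[cH:6][cH:5][cH:4][cH:9][cH:11]1`

`Clc1cccc([C@H:10]2[CH2:1][C@H:2]3[CH:6]=[CH:5][C@@H:4]2[CH:9]=[CH:11]3)c1>>Clc1cccc([CH:10]=[CH2:1])c1.[cH:2]1[cH:6][cH:5][cH:4][cH:9][cH:11]1`

Each of the two reactions drawn here, read from left to right, is a retro-Diels-Alder loss of an alkene from a bicyclooctadiene to an arene.

The single change between the two structures is the group on C10: the cyanomethyl member carries a methylene bearing a cyano group there, and the 3-chlorophenyl member carries a benzene ring with chlorine on a meta carbon. The remaining atoms are drawn identically in the two reactants. Each reactant is a bicyclic carbon frame with two bridgehead carbons, C2 and C4, joined by three bridges of two carbons each. C6 and C5 form one bridge and are drawn with a double bond between them. C11 and C9 form a second bridge, also drawn with a double bond. C1 and C10 form the saturated third bridge, where C1 is a methylene attached to C2 and C10 is attached to C4.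

In both reactions, C2-C1 and C4-C10 break, and no bond forms between atoms that were previously unconnected. C10-C1 rises to a double bond. The ring of six carbons C2, C6, C5, C4, C9 and C11 becomes benzene: C2-C6, C2-C11, C5-C4 and C4-C9 gain double-bond character, while C6-C5 and C9-C11 become ring bonds of the arene. The varied group therefore sits directly on a reacting atom, C10, which gives up its bond to C4. Both reactions give benzene; the alkene partner is `C=CCC#N` from the cyanomethyl member and `C=Cc1cccc(Cl)c1` from the 3-chlorophenyl member.

All barriers here are electronic energies from one level, B3LYP-D3(BJ)/def2-SVP; gaps of 1.0 kcal/mol or less are left uncalled; the zero of both barriers is the reactant at its lowest located minimum; both media use one set of geometries, optimised in the gas phase.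

In the gas phase the barrier is 28.6 kcal/mol for the cyanomethyl member and 23.6 kcal/mol for the 3-chlorophenyl member: the two lie 5.0 kcal/mol apart, and the 3-chlorophenyl member has the lower barrier.

For the cyanomethyl member the barrier in a conductor-like polarizable continuum model of acetonitrile is 28.5 kcal/mol, for the 3-chlorophenyl member it is 22.8 kcal/mol; the gap is 5.7 kcal/mol, and the lower barrier is the 3-chlorophenyl member's.

Going from the gas phase to the conductor-like model of acetonitrile, the barrier of the cyanomethyl member moves by -0.1 kcal/mol, that of the 3-chlorophenyl member by -0.8 kcal/mol; with its sign, as the 3-chlorophenyl member's barrier less the cyanomethyl member's, the gap reads -5.0 kcal/mol and then -5.7 kcal/mol: a move of 0.7 kcal/mol.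

Among 130 counted pairs that 110 reactions of the class form, a barrier's move has a median size of 0.6 kcal/mol, a gap's move one of 0.3 kcal/mol, and eight of ten gaps move by no more than 0.8 kcal/mol; where the gap is called in the gas phase, in 61 pairs, the order holds in the conductor-like model of acetonitrile in 59, turns in none and is too close to call in 2; this pair is one of those counted.

Should a further pair of this class come up, the gap in the conductor-like model of acetonitrile is estimated as the gap in the gas phase, plus or minus 0.8 kcal/mol in eight cases of ten; a barrier by itself moves by 0.6 kcal/mol in the median, at least twice as far as a gap (0.3 kcal/mol); these numbers leave aside how near the continuum model comes to the truth.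

Worked on this pair: a move of 0.7 kcal/mol, within the allowance of 0.8 kcal/mol; and the order stands: the lower barrier is the 3-chlorophenyl member's in the gas phase and in the conductor-like model of acetonitrile.

How often such an estimate holds was counted on some computed cases of the class; for further cases it may hold less often.

B3LYP-D3(BJ)/def2-SVP puts the gas-phase barriers too low: on the same geometries ωB97M-V/def2-TZVP gives 35.6 kcal/mol for the cyanomethyl member and 31.8 kcal/mol for the 3-chlorophenyl member.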